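Groups first, from the reaction as drawn: `CC/[CH:7]=[CH:1]\[O:8][CH2:6]/[CH:9]=[CH:4]/C>>CC[C@@H:7]([C@@H:4](C)[CH:9]=[CH2:6])[CH:1]=[O:8]`. On the left, C7 carries an ethyl group and one hydrogen, and it is double-bonded to C1. C1 carries one hydrogen and the ether oxygen O8. The other neighbour of O8 is the methylene carbon C6. From C6 the chain runs on to C9, and C9 is double-bonded to C4, which carries a methyl group and one hydrogen. So the ether oxygen has a vinyl-type carbon on one side and an allyl-type carbon on the other, and the ethyl and methyl groups sit on the two ends of the chain. On the right, the same atoms are connected differently, so the two structures are isomers. C1 is now an aldehyde carbon with O8 as its carbonyl oxygen. C7 bears the ethyl group, one hydrogen, the aldehyde carbon and C4. C4 bears the methyl group, one hydrogen and a vinyl group made of C9 and the terminal methylene C6. C7 and C4 are neighbouring stereocentres in the product.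

Now what has to happen. The two substituted chain ends must join, so C7-C4 forms. The oxygen has to leave the methylene carbon, so O8-C6 breaks. The four bonds in between change order in the same step. Neither drawn structure contains a ring, but at the saddle point the reacting atoms form a ring of six atoms, a chair. How high does that saddle point stand above the ether?

No structure was relaxed in a solvent: each number there rests on single points at the gas-phase geometries and is set against the gas phase; energies are electronic, at B3LYP-D3(BJ)/def2-SVP, the barrier counted from the minimum at the reactant end of the path; 0.5 kcal/mol or less counts as about the same. The calculation gives this step a barrier of 25.7 kcal/mol in the gas phase. For acetonitrile, the conductor-like model lowers the barrier by 1.2 kcal/mol; SMD lowers it by 0.4 kcal/mol: the second counts as about the same as in the gas phase. For toluene, the conductor-like model lowers the barrier by 0.6 kcal/mol; SMD raises it by 0.1 kcal/mol: the second counts as about the same as in the gas phase. Acetonitrile leaves the barrier 0.6 kcal/mol below where toluene leaves it, both in the conductor-like model. The charges are IAO charges. The labelled atoms are C7, C1, O8, C6, C9 and C4, the oxygen and the five carbons of the chain between the ethyl and methyl groups as drawn: C7-C4 forms, O8-C6 breaks, C1-O8 rises to a double bond, C6-C9 rises to a double bond, C7-C1 drops to a single bond, and C9-C4 drops to a single bond. Signs aside, the labelled atoms bear 0.22 e more charge at the transition state than at the reactant end of the path. Take 100 steps computed alike whose labelled atoms bear over 0.10 e more charge, signs aside, at the transition state: acetonitrile in the conductor-like model lowers the barrier in 64 of them, leaves it about the same in 20 and raises it in 16; this step is among the 64 with the lower barrier; in SMD acetonitrile leaves this step's barrier about the same.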